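Notes to self, on `O=[c:9]1[o:1][n:7][c:8](-[c:5]2ccc(C(F)F)nc2)[o:2]1>>O=[C:9]=[O:1].FC(F)c1cc[c:5]([N:7]=[C:8]=[O:2])cn1`. C5-N7 has to form, while C5-C8, N7-O1 and C9-O2 have to break. The ring that holds the carbonyl group is five-membered as drawn. Its atoms run C9, O1, N7, C8, O2 and back to C9, and the pyridine carbon C5 hangs on C8. C5 ends up on N7, so the pyridine ring moves from C8 to N7. C9 leaves with O1 and its carbonyl oxygen, while O2 stays on C8. C8-O2 rises to a double bond, and O1-C9 rises to a double bond. The difluoromethyl group is a bystander as drawn.

The step drawn here, read from left to right, is a loss of carbon dioxide from a dioxazolone to an isocyanate (the Lossen type).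

How high is the saddle point for all this? What becomes of that number when the kind of energy changes, when the level changes, and when a solvent comes in?

The level is ωB97M-V/def2-TZVP//B3LYP-D3(BJ)/def2-SVP in the gas phase and the energies are given in electronic energy, unless something else is named; a barrier is counted from the minimum at the reactant end of the path. The calculation finds a barrier of 44.9 kcal/mol in electronic energy above the minimum at the reactant end of the path at ωB97M-V/def2-TZVP//B3LYP-D3(BJ)/def2-SVP in the gas phase.

Zero-point energy is the next term, and with it the step has a barrier of 41.6 kcal/mol in electronic energy with zero-point energy above the minimum at the reactant end of the path at ωB97M-V/def2-TZVP//B3LYP-D3(BJ)/def2-SVP in the gas phase. The enthalpy of activation is the heat taken up at constant pressure on going from the reactant to the saddle point. Here the step has a barrier of 42.4 kcal/mol in enthalpy above the minimum at the reactant end of the path at ωB97M-V/def2-TZVP//B3LYP-D3(BJ)/def2-SVP in the gas phase. Free energy with every mode harmonic comes to a barrier of 40.3 kcal/mol in free energy (harmonic, 1 atm) above the minimum at the reactant end of the path at ωB97M-V/def2-TZVP//B3LYP-D3(BJ)/def2-SVP in the gas phase. Putting the low modes on their other footing, the step shows a barrier of 40.8 kcal/mol in free energy (low modes after Grimme, 1 atm) above the minimum at the reactant end of the path at ωB97M-V/def2-TZVP//B3LYP-D3(BJ)/def2-SVP in the gas phase. The standard state is the last switch in this series. With harmonic modes the step has a barrier of 40.3 kcal/mol in free energy (harmonic, 1 M) above the minimum at the reactant end of the path at ωB97M-V/def2-TZVP//B3LYP-D3(BJ)/def2-SVP in the gas phase. With the low-mode treatment it has a barrier of 40.8 kcal/mol in free energy (low modes after Grimme, 1 M) above the minimum at the reactant end of the path at ωB97M-V/def2-TZVP//B3LYP-D3(BJ)/def2-SVP in the gas phase.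

Now the same geometries at other levels. With the saddle point and the minima on both sides kept as optimised at B3LYP-D3(BJ)/def2-SVP, the barrier in electronic energy above the minimum at the reactant end of the path in the gas phase comes to 42.4 kcal/mol at B3LYP-D3(BJ)/def2-SVP, 52.6 kcal/mol at M06-2X/6-31G(d), 49.6 kcal/mol at M06-2X/def2-TZVP, 49.2 kcal/mol at ωB97X-D/def2-SVP and 44.9 kcal/mol at ωB97M-V/def2-TZVP. Each one can also be set against the level of the geometry. Going from B3LYP-D3(BJ)/def2-SVP to M06-2X/6-31G(d)//B3LYP-D3(BJ)/def2-SVP, in electronic energy in the gas phase, raises the barrier, counted from the minimum at the reactant end of the path, by 10.2 kcal/mol. Going from B3LYP-D3(BJ)/def2-SVP to M06-2X/def2-TZVP//B3LYP-D3(BJ)/def2-SVP, in electronic energy in the gas phase, raises the barrier, counted from the minimum at the reactant end of the path, by 7.2 kcal/mol. Going from B3LYP-D3(BJ)/def2-SVP to ωB97X-D/def2-SVP//B3LYP-D3(BJ)/def2-SVP, in electronic energy in the gas phase, raises the barrier, counted from the minimum at the reactant end of the path, by 6.8 kcal/mol.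

Solvent comes last, as two continuum models in each of two solvents. In the first solvent, going from the gas phase to a conductor-like polarizable continuum model of acetonitrile at B3LYP-D3(BJ)/def2-SVP, in electronic energy, moves the barrier, counted from the minimum at the reactant end of the path, by 0.1 kcal/mol, which counts as about the same. The other model of it gives this: going from the gas phase to the SMD (solvation model based on density) continuum model of acetonitrile at B3LYP-D3(BJ)/def2-SVP, in electronic energy, moves the barrier, counted from the minimum at the reactant end of the path, by 0.0 kcal/mol, which counts as about the same. In the second solvent, going from the gas phase to a conductor-like polarizable continuum model of toluene at B3LYP-D3(BJ)/def2-SVP, in electronic energy, moves the barrier, counted from the minimum at the reactant end of the path, by 0.0 kcal/mol, which counts as about the same. With its other model, going from the gas phase to the SMD (solvation model based on density) continuum model of toluene at B3LYP-D3(BJ)/def2-SVP, in electronic energy, moves the barrier, counted from the minimum at the reactant end of the path, by 0.1 kcal/mol, which counts as about the same.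

Where does the step lead?

The step has a -42.2 kcal/mol reaction energy in electronic energy between the minima at the two ends of the path at ωB97M-V/def2-TZVP//B3LYP-D3(BJ)/def2-SVP in the gas phase. The path shows a -47.4 kcal/mol reaction energy in electronic energy between the minima at the two ends of the path at B3LYP-D3(BJ)/def2-SVP in the gas phase.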